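I start with the drawing: `CCCC[C@H:3]([CH3:6])[O:5][C:1](SC)=[S:2]>>CCCC[CH:3]=[CH2:6].CS[C:1](=[O:5])[SH:2]`. C3 carries a butyl chain, the methyl carbon C6 and O5. H6 sits on C6. O5 links C3 to C1. C1 carries S2 as a thiocarbonyl sulfur, and a methylthio group. That settles the bonds: H6-S2 forms, H6-C6 breaks and C3-O5 breaks. C6-C3 rises to a double bond. O5-C1 rises to a double bond. C1-S2 drops to a single bond. At the transition state, S2, H6, C6, C3, O5 and C1 form a ring of six atoms.

As drawn, from left to right, this step is a Chugaev elimination.

Now the height of the barrier. The forecaster reasoned that the methyl hydrogen would be less acidic and the alkene less substituted than in an internal elimination, but it was mistaken about the acidity, since a methyl hydrogen is more acidic than a comparable methylene one. It expected the barrier toward the upper middle of its range for secondary substrates. The forecaster reasoned that a new carbonyl would outweigh the lost carbon-oxygen bond. It expected a negative reaction energy on that account.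

I need a convention before any number. What follows is electronic energy at ωB97M-V/def2-TZVP on geometries from B3LYP-D3(BJ)/def2-SVP in the gas phase, with each barrier counted from the reactant at its lowest located minimum, wherever nothing else is named. The calculation gives a barrier that comes to 39.1 kcal/mol above the reactant at its lowest located minimum, in electronic energy at ωB97M-V/def2-TZVP//B3LYP-D3(BJ)/def2-SVP in the gas phase. The blind forecast of 34.0 kcal/mol for the barrier in electronic energy above the reactant at its lowest located minimum at ωB97M-V/def2-TZVP//B3LYP-D3(BJ)/def2-SVP in the gas phase came out 5.1 kcal/mol too low.

I go through the kinds of energy one at a time. Zero-point energy comes next, and I get a barrier that comes to 34.9 kcal/mol above the reactant at its lowest located minimum, in electronic energy with zero-point energy at ωB97M-V/def2-TZVP//B3LYP-D3(BJ)/def2-SVP in the gas phase. Enthalpy brings a barrier that comes to 35.1 kcal/mol above the reactant at its lowest located minimum, in enthalpy at ωB97M-V/def2-TZVP//B3LYP-D3(BJ)/def2-SVP in the gas phase. Free energy brings a barrier that comes to 34.3 kcal/mol above the reactant at its lowest located minimum, in free energy (harmonic, 1 atm) at ωB97M-V/def2-TZVP//B3LYP-D3(BJ)/def2-SVP in the gas phase. I take the low modes now, and I have a barrier that comes to 34.6 kcal/mol above the reactant at its lowest located minimum, in free energy (low modes after Grimme, 1 atm) at ωB97M-V/def2-TZVP//B3LYP-D3(BJ)/def2-SVP in the gas phase.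

The standard state is next. For dissolved species it is a fixed molar concentration of each species, and the free energy is referred to it. On that footing I write down a barrier that comes to 34.3 kcal/mol above the reactant at its lowest located minimum, in free energy (harmonic, 1 M) at ωB97M-V/def2-TZVP//B3LYP-D3(BJ)/def2-SVP in the gas phase. With the low modes treated as before, I write down a barrier that comes to 34.6 kcal/mol above the reactant at its lowest located minimum, in free energy (low modes after Grimme, 1 M) at ωB97M-V/def2-TZVP//B3LYP-D3(BJ)/def2-SVP in the gas phase.

Now I change the method and keep the structures. Level after level on the same structures (the saddle point and the minima on both sides, from B3LYP-D3(BJ)/def2-SVP), the barrier in electronic energy above the reactant at its lowest located minimum in the gas phase reads 33.5 kcal/mol at B3LYP-D3(BJ)/def2-SVP, 32.4 kcal/mol at B3LYP/6-31G(d), 42.5 kcal/mol at M06-2X/6-31G(d), 40.8 kcal/mol at M06-2X/def2-TZVP and 39.1 kcal/mol at ωB97M-V/def2-TZVP. I take the shifts singly. With B3LYP-D3(BJ)/def2-SVP as the reference, B3LYP/6-31G(d)//B3LYP-D3(BJ)/def2-SVP gives a barrier, counted from the reactant at its lowest located minimum, that is 1.1 kcal/mol lower, in electronic energy in the gas phase. The next functional and basis give this: with B3LYP-D3(BJ)/def2-SVP as the reference, M06-2X/6-31G(d)//B3LYP-D3(BJ)/def2-SVP gives a barrier, counted from the reactant at its lowest located minimum, that is 9.0 kcal/mol higher, in electronic energy in the gas phase. One more entry remains, and with B3LYP-D3(BJ)/def2-SVP as the reference, M06-2X/def2-TZVP//B3LYP-D3(BJ)/def2-SVP gives a barrier, counted from the reactant at its lowest located minimum, that is 7.3 kcal/mol higher, in electronic energy in the gas phase.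

Last, the continuum media. For the first solvent, the barrier, counted from the reactant at its lowest located minimum, falls by 1.1 kcal/mol on the way from the gas phase into a conductor-like polarizable continuum model of toluene, at B3LYP-D3(BJ)/def2-SVP, in electronic energy, and the barrier, counted from the reactant at its lowest located minimum, falls by 1.3 kcal/mol on the way from the gas phase into the SMD (solvation model based on density) continuum model of toluene, at B3LYP-D3(BJ)/def2-SVP, in electronic energy. For the second solvent, the barrier, counted from the reactant at its lowest located minimum, falls by 2.1 kcal/mol on the way from the gas phase into a conductor-like polarizable continuum model of acetonitrile, at B3LYP-D3(BJ)/def2-SVP, in electronic energy, and the barrier, counted from the reactant at its lowest located minimum, falls by 2.4 kcal/mol on the way from the gas phase into the SMD (solvation model based on density) continuum model of acetonitrile, at B3LYP-D3(BJ)/def2-SVP, in electronic energy.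

Where does the step lead? The path has a 5.9 kcal/mol reaction energy between the minima at the two ends of the path, in electronic energy at ωB97M-V/def2-TZVP//B3LYP-D3(BJ)/def2-SVP in the gas phase. The same path also shows a 5.9 kcal/mol reaction energy between the minima at the two ends of the path, in electronic energy at B3LYP-D3(BJ)/def2-SVP in the gas phase. The two sides show a 12.6 kcal/mol reaction energy between the separate, relaxed molecules of the two sides, in electronic energy at ωB97M-V/def2-TZVP//B3LYP-D3(BJ)/def2-SVP in the gas phase. The blind forecast of -5.0 kcal/mol for the reaction energy in electronic energy between the separate, relaxed molecules of the two sides at ωB97M-V/def2-TZVP//B3LYP-D3(BJ)/def2-SVP in the gas phase came out 17.6 kcal/mol too low.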